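Two bonds have to be made and one broken in `Fc1c(F)c(F)c(C[C:6]#[CH:5])c(F)c1F.C[S:8][OH:9]>>C[S@:8](/[CH:5]=[CH:6]/Cc1c(F)c(F)c(F)c(F)c1F)=[O:9]`: C6-H9 and C5-S8 form, and O9-H9 breaks.

The step drawn here, read from left to right, is a syn addition of a sulfenic acid to an alkyne over five centres, giving the vinyl sulfoxide.

What are the two molecules? The alkyne is `[CH:5]#[C:6]Cc1c(F)c(F)c(F)c(F)c1F`, a terminal alkyne: C5 is its end carbon and bears one hydrogen, and C6 bears a methylene group. That methylene group joins the alkyne to a benzene ring with a fluorine atom on each of its five other carbons. The sulfenic acid is `C[S:8][OH:9]`: S8 bears a methyl group and is singly bonded to O9, and O9 bears H9.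

Which atom of the acid goes to which alkyne carbon? H9 passes from O9 to C6, the alkyne carbon with the methylene group. S8 binds C5, the alkyne carbon with the hydrogen.

What is new in the product? The product is `C[S@@:8](=[O:9])/[CH:5]=[CH:6]/Cc1c(F)c(F)c(F)c(F)c1F`. C6-C5 is drawn triple in the alkyne and double here. C5 now bears S8 and its own hydrogen, and C6 bears the former H9 and the methylene group. H9 and S8 stand on the same side of that double bond, with the methylene group across from S8. O9 is now doubly bonded to S8, and S8, which bears the methyl group, O9 and C5, is a stereocentre drawn in one configuration.

B3LYP-D3(BJ)/def2-SVP for energies, geometries and harmonic frequencies alike, ideal gases at 298.15 K and 1 atm each; in this class two molecules meet at the saddle point, and barriers count from the separated molecules.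

To the electronic barrier are added the changes in zero-point energy and thermal enthalpy and the entropy term, which is minus the temperature times the change in entropy.

+11.5 kcal/mol: that is the correction of this step, whose barrier is 8.2 kcal/mol in electronic energy and 19.7 kcal/mol in free energy.

Taken alone the entropy term amounts to +13.4 kcal/mol; joining two freely moving molecules into one unit at the saddle point trades translation and rotation for vibration.

Counted over 338 of the class's steps, the correction has a median of +10.7 kcal/mol; the middle four fifths reach from +9.4 kcal/mol to +12.2 kcal/mol; the step told here lies inside that range.

An estimate for a further step of the class: its electronic barrier and 10.7 kcal/mol on top, give or take 1.5 kcal/mol; at least four counted steps in five bear that out.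

Checked on this step itself: 18.9 kcal/mol from the rule, 19.7 kcal/mol from the calculation, a distance of 0.8 kcal/mol, inside the margin.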